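Student: How far does the barrier of this step differ from one level of theory to the next?

Tutor: Let us start with the step as drawn: `O=[N+]([O-])/[CH:1]=[CH:7]/[CH:8]=[CH2:4].CC[C:5](C=O)=[CH2:6]>>CC[C@@:5]1(C=O)[C@@H:1]([N+](=O)[O-])[CH:7]=[CH:8][CH2:4][CH2:6]1`. The nitro group sits on C1, which begins the chain of four carbons C1, C7, C8 and C4, and C4 is a methylene end. In the other molecule, C5 carries the formyl group and the ethyl group, and its neighbour C6 is a methylene end. C4-C6 and C1-C5 are the two bonds that form, and the product has a six-membered ring. C8-C7 rises to a double bond, and C4-C8, C7-C1 and C6-C5 each drop to a single bond.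

The step drawn here, read from left to right, is a Diels-Alder reaction.

The saddle point and the minima on both sides were optimised at B3LYP-D3(BJ)/def2-SVP, and every other level here is a single point on those geometries. At the saddle point the reacting atoms form a ring of six atoms; the arrangement is exo, with formyl as the reference group, and s-cis.

Two questions are open now. How high is the barrier for this step? And how far does that number differ at the other levels?

Unless something else is named, barriers are counted from the separated molecules and given in electronic energy, in the gas phase, at B3LYP-D3(BJ)/def2-SVP. For the first question, the calculation gives a 10.3 kcal/mol barrier in electronic energy above the separated molecules at B3LYP-D3(BJ)/def2-SVP in the gas phase. The overall change from the reactants to the product comes with a -40.6 kcal/mol reaction energy in electronic energy between the separate, relaxed molecules of the two sides at B3LYP-D3(BJ)/def2-SVP in the gas phase.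

Now for the single points, starting with B3LYP/6-31G(d). Its saddle point energy yields a 21.0 kcal/mol barrier in electronic energy above the separated molecules at B3LYP/6-31G(d)//B3LYP-D3(BJ)/def2-SVP in the gas phase. For the overall change, the same single points yield a -27.4 kcal/mol reaction energy in electronic energy between the separate, relaxed molecules of the two sides at B3LYP/6-31G(d)//B3LYP-D3(BJ)/def2-SVP in the gas phase. Set against B3LYP-D3(BJ)/def2-SVP, B3LYP/6-31G(d)//B3LYP-D3(BJ)/def2-SVP raises the barrier, counted from the separated molecules, by 10.7 kcal/mol; both barriers are in electronic energy in the gas phase.

The next level shares its basis set with the one before, and the step now has a 9.7 kcal/mol barrier in electronic energy above the separated molecules at B3LYP-D3(BJ)/6-31G(d)//B3LYP-D3(BJ)/def2-SVP in the gas phase. On the overall change, the entry is a -39.2 kcal/mol reaction energy in electronic energy between the separate, relaxed molecules of the two sides at B3LYP-D3(BJ)/6-31G(d)//B3LYP-D3(BJ)/def2-SVP in the gas phase. Set against B3LYP-D3(BJ)/def2-SVP, B3LYP-D3(BJ)/6-31G(d)//B3LYP-D3(BJ)/def2-SVP moves the barrier, counted from the separated molecules, by 0.6 kcal/mol: the two values count as about the same; both barriers are in electronic energy in the gas phase.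

Two levels remain, and they share a basis set. Take PBE0-D3(BJ)/def2-TZVP first, where the step has a 12.5 kcal/mol barrier in electronic energy above the separated molecules at PBE0-D3(BJ)/def2-TZVP//B3LYP-D3(BJ)/def2-SVP in the gas phase. The overall change there carries a -42.2 kcal/mol reaction energy in electronic energy between the separate, relaxed molecules of the two sides at PBE0-D3(BJ)/def2-TZVP//B3LYP-D3(BJ)/def2-SVP in the gas phase. Set against B3LYP-D3(BJ)/def2-SVP, PBE0-D3(BJ)/def2-TZVP//B3LYP-D3(BJ)/def2-SVP raises the barrier, counted from the separated molecules, by 2.2 kcal/mol; both barriers are in electronic energy in the gas phase.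

At the last one, the calculation arrives at an 18.3 kcal/mol barrier in electronic energy above the separated molecules at ωB97M-V/def2-TZVP//B3LYP-D3(BJ)/def2-SVP in the gas phase. Its figure for the overall change is a -42.3 kcal/mol reaction energy in electronic energy between the separate, relaxed molecules of the two sides at ωB97M-V/def2-TZVP//B3LYP-D3(BJ)/def2-SVP in the gas phase. Set against B3LYP-D3(BJ)/def2-SVP, ωB97M-V/def2-TZVP//B3LYP-D3(BJ)/def2-SVP raises the barrier, counted from the separated molecules, by 8.0 kcal/mol; both barriers are in electronic energy in the gas phase.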